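Bonds to make and break in `C/[N:3]=[N+:7](\C)[N-:5]C1CC1.FC[C:4]#[CH:9]>>C[N:3]1[N:7](C)[N:5](C2CC2)[CH:9]=[C:4]1CF`: N3-C4 and N5-C9 have to form, and no bond breaks outright as drawn. As drawn, from left to right, this step is a 1,3-dipolar cycloaddition of an azimine to an alkyne.

The azimine is `C/[N:3]=[N+:7](\C)[N-:5]C1CC1`, an open chain of three nitrogens running N3, N7, N5. N3 is the uncharged end: it carries a methyl group and a double bond to N7. N7, in the middle of the chain, carries the formal positive charge and a methyl group of its own. N5, at the other end, carries the formal negative charge and a cyclopropyl group. That three-membered carbon ring is present unchanged on both sides of the equation.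

The alkyne is `[CH:9]#[C:4]CF`, with its triple bond between C4 and C9. C4 is the inner alkyne carbon and bears the fluoromethyl group. C9 is the terminal carbon and bears a hydrogen. The pairing as drawn joins the methyl-bearing end N3 to the fluoromethyl-bearing C4, and the cyclopropyl-bearing end N5 to the hydrogen-bearing C9.

N3-N7 drops to a single bond, and C4-C9 drops to a double bond. At the saddle point the reacting atoms form a ring of five atoms.

The product is `C[N:3]1[C:4](CF)=[CH:9][N:5](C2CC2)[N:7]1C`. New in it is a five-membered ring of three nitrogens and two carbons, drawn with no formal charges. N3 now bears its methyl group and C4, N5 bears its cyclopropyl group and C9, and the double bond of the ring lies between C4 and C9.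

Electronic energies in the gas phase, barriers from the separated molecules; both levels on geometries from B3LYP-D3(BJ)/def2-SVP. The barrier of this step: 18.1 kcal/mol at B3LYP/def2-SVP; 9.8 kcal/mol at B3LYP-D3(BJ)/def2-SVP; the move, -8.3 kcal/mol. Of its class 255 steps are computed alike: for them that move has a median of -8.8 kcal/mol, and eight of ten lie between -10.2 kcal/mol and -7.4 kcal/mol: this step lies inside that span. The barrier at B3LYP/def2-SVP with the class's median added came within 1.4 kcal/mol of the barrier at B3LYP-D3(BJ)/def2-SVP in eight of ten or more of these steps: allow for as much on a next step of the class. Held against this step: the sum, 9.3 kcal/mol, lies 0.5 kcal/mol from the barrier at B3LYP-D3(BJ)/def2-SVP, 9.8 kcal/mol: inside the allowance.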